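`FC(F)(F)c1cccc(-c2cn[c:2]([N:5]=[N+:3]=[N-:4])[n:9]c2)c1`

The bond to make is N9-N4, and as drawn no bond has to be broken. The starting material is `FC(F)(F)c1cccc(-c2cn[c:2]([N:5]=[N+:3]=[N-:4])[n:9]c2)c1`: a pyrimidine with an azide on C2 and an aryl group on the ring carbon across from C2. C2 sits between two ring nitrogens, N9 and an unlabelled one. The azide is a chain of three nitrogens: N5 is attached to C2, N3 is the middle atom with the formal plus charge, and N4 is the free end with the formal minus charge. The aryl group is a phenyl ring that carries a trifluoromethyl group meta to the link between the two rings. Neither the aryl group nor the trifluoromethyl group sits on a reacting atom.

The reaction happens inside this one molecule, with no partner. N9 is the ring nitrogen next to C2, and N4 is the end of the chain on C2. A new bond forms between N9 and N4, so the chain closes back onto the pyrimidine, and C2, N5, N3, N4 and N9 now make up one ring. C2-N5, drawn as a single bond in the azide, gains double-bond character. N3-N4 stays in place as a bond of the new ring.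

The product is `FC(F)(F)c1cccc(-c2cn[c:2]3[n:5][n:3][n:4][n:9]3c2)c1`. It has a five-membered ring of four nitrogens and one carbon, fused to the six-membered ring of the old pyrimidine, and the two rings share one carbon and one nitrogen. As drawn, the product carries no formal charges. The unlabelled ring nitrogen stays beside C2. The aryl group stays on its old carbon in the six-membered ring, with the trifluoromethyl group in the same meta place.

As drawn, this reaction is an azide-tetrazole ring closure; a card of that class is counted over 38 such reactions that we have computed ourselves, each with a path that joins its two ends; all of them start from a 2-azidopyrimidine with a group at position 5. The level is ωB97M-V/def2-TZVP//B3LYP-D3(BJ)/def2-SVP in the gas phase, the energies are electronic, and a barrier counts from the minimum at the reactant end of the path. The card's median barrier is 24.2 kcal/mol, and eight of ten of its barriers lie between 23.9 kcal/mol and 24.5 kcal/mol. With each member left out in turn, the median of the others misses its barrier by 0.2 kcal/mol on the mean and comes within two kcal/mol for 100% of them. For this reaction the estimate, the median of the other members, is 24.1 kcal/mol. The barrier from the calculation itself is 24.3 kcal/mol. That lies inside the span of the card's middle eight tenths. The estimate came out 0.2 kcal/mol too low, a miss about as large as the card's mean error of 0.2 kcal/mol. At the saddle point, N9-N4: between 1.93 Å and 1.94 Å in eight of ten of the card's reactions, 1.93 Å by the card's estimate, 1.93 Å in the calculation. As judged by how far its bonds have changed, the saddle point is early.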